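The azide `COC(=O)[N:4]=[N+:1]=[N-:6]` bears an ester group on N4, and it is the same in both reactions. In the methylseleno member its partner is the alkene `[CH2:2]=[CH:9][Se]C`, with the methylseleno group on C9 and C2 as the methylene end. In the methoxymethyl member the partner is `[CH2:2]=[CH:9]COC`, with the methoxymethyl group on C9. The methylseleno reaction is drawn as `COC(=O)[N:4]=[N+:1]=[N-:6].C[Se][CH:9]=[CH2:2]>>COC(=O)[N:4]1[N:1]=[N:6][CH2:2][C@@H:9]1[Se]C`. N4-C9 and N6-C2 form in the same step, and the product is a ring of five atoms. The varied group thus sits on an atom that gains a bond. Selenium is bonded directly to C9 in one member; in the other, a saturated carbon stands between C9 and the ether oxygen.

The forecaster reasoned that the ester group would pull electron density out of the azide, so that the barrier would depend mainly on the donating power of the alkene. The methoxymethyl alkene was thought to behave like a simple monoalkyl olefin, since its saturated carbon would keep the ether oxygen out of conjugation with the double bond. The forecaster expected the selenium lone pair to conjugate with the double bond. It reasoned that this would make C2 the electron-rich end for attack by N6 and would add charge-transfer stabilization at the transition state. The forecaster concluded that the methylseleno member would have the lower barrier by a clear margin.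

For the energies, barriers are counted from the separated molecules; unless something else is named they are given in electronic energy, in the gas phase, at ωB97M-V/def2-TZVP//B3LYP-D3(BJ)/def2-SVP. The blind forecast that the methylseleno member would have the lower barrier does not hold: the barrier in electronic energy above the separated molecules at ωB97M-V/def2-TZVP//B3LYP-D3(BJ)/def2-SVP in the gas phase for the methoxymethyl member, 18.1 kcal/mol, is lower than that for the methylseleno member, 20.9 kcal/mol. On the size of the gap, the blind forecast of 4.0 kcal/mol for the gap by which the methylseleno member would lie below the other, both barriers taken in electronic energy above the separated molecules at ωB97M-V/def2-TZVP//B3LYP-D3(BJ)/def2-SVP in the gas phase, came out 6.8 kcal/mol too large. In the calculation, the barrier in electronic energy above the separated molecules at ωB97M-V/def2-TZVP//B3LYP-D3(BJ)/def2-SVP in the gas phase of the methylseleno member lies 2.8 kcal/mol above that of the methoxymethyl member.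

The transition states come next. Charges are IAO charges and bond orders are Wiberg bond orders in the IAO basis, at B3LYP-D3(BJ)/def2-SVP. The change sits on C9, and the bond that closes there is N4-C9. At that carbon, the charge on C9 at the transition state of the methylseleno member, -0.22 e, is more negative than that at the transition state of the methoxymethyl member, -0.07 e. Across the forming bond, the methylseleno member has a charge of -0.25 e on N4 at the transition state of the methylseleno member, and the methoxymethyl member has a charge of -0.23 e on N4 at the transition state of the methoxymethyl member. The next bond to ask about is N6-C2, at the methylene end. At its nitrogen, the charge on N6 at the transition state of the methylseleno member, -0.13 e, is more negative than that at the transition state of the methoxymethyl member, -0.10 e. The two members are about the same in the mean share of their change in bond order that the two forming bonds have made and the charge on C2, all at the transition state. How evenly do the two bonds change? Here the synchronicity at the transition state of the methoxymethyl member, 0.89, is larger than that at the transition state of the methylseleno member, 0.79. Along the path, the transition state is early in both members.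

The step ends at the rings `COC(=O)N1N=NC[C@@H]1[Se]C` and `COC[C@H]1CN=NN1C(=O)OC`. For these two products, the reaction energy in electronic energy between the separate, relaxed molecules of the two sides at ωB97M-V/def2-TZVP//B3LYP-D3(BJ)/def2-SVP in the gas phase for the methoxymethyl member, -34.0 kcal/mol, is lower than that for the methylseleno member, -30.5 kcal/mol. Finally, the barrier in electronic energy above the separated molecules at B3LYP-D3(BJ)/def2-SVP in the gas phase for the methylseleno member, 13.1 kcal/mol, is higher than that for the methoxymethyl member, 10.6 kcal/mol.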